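`[CH2:3]=[N+:2]=[N-:4].COc1ccc(N=[C:1]=[S:5])cc1`

Start with the ring of five atoms in which the bonds change: C1, C3, N2, N4 and S5. You have the whole reaction in front of you: `[CH2:3]=[N+:2]=[N-:4].COc1ccc(N=[C:1]=[S:5])cc1>>COc1ccc(/N=[C:1]2\[CH2:3][N:2]=[N:4][S:5]2)cc1`. As drawn, from left to right, this step is a 1,3-dipolar cycloaddition of a diazo compound to an isothiocyanate. Partner A is `[CH2:3]=[N+:2]=[N-:4]`, which bears N2, C3 and N4, and partner B is `COc1ccc(N=[C:1]=[S:5])cc1`, which bears C1 and S5.

What do you read off the drawing? C3 and N4 are the two ends of partner A, with N2 between them, and C3 carries two hydrogens and nothing else. In partner B, C1 and S5 are neighbours, and C1 also holds a double bond to the nitrogen that bears the aryl ring with its methoxy group. That double bond is still there in the product. Two bonds form: C3-C1 closes on one side of the ring, and N4-S5 closes on the other. C3-N2 drops to a single bond, and so does C1-S5. N2-N4 is drawn double on both sides.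

Now put the open questions to yourself. Do the two new bonds close in a single passage, or does an intermediate stand between them? Which of them comes further by the saddle point? Which partner gives electrons to the other? The drawing leaves all of this open.

Take the first question. The path runs in one stage. By bond order is meant the Wiberg bond order in the IAO basis, by charge the IAO charge, at B3LYP-D3(BJ)/def2-SVP.

How long are the new bonds at the saddle point? The optimised structure has 1.97 Å for C3-C1 and 2.79 Å for N4-S5 at the transition state. For comparison, the finished ring has C3-C1 at 1.53 Å at the product end of the path and N4-S5 at 1.82 Å.

Which new bond has come further, then? C3-C1 stands at 50% of its change in bond order at the transition state, and N4-S5 stands at 20% of its change in bond order. Along the path N4-S5 lags behind C3-C1. The calculation assigns a synchronicity of 0.57 at the transition state.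

What about the bonds of the two partners? You find a C3-N2 bond order of 1.21 at the transition state and a C1-S5 bond order of 1.56. Beside them stands an N2-N4 bond order of 2.44.

Where does this structure lie between the two ends? The saddle point is early, and on average the two forming bonds stand at 35% of their change in bond order at the transition state.

Who gives the electrons? Partner A has given up 0.29 e of charge at the transition state, and partner B has taken up 0.29 e of charge at the transition state. Look at the methylene carbon as well: it carries -0.43 e on C3 at the reactant end of the path and -0.28 e on C3 at the transition state.

How high is the climb? For energies, unless something else is named, barriers are counted from the complex of the two partners and given in free energy (low modes after Grimme, 1 atm), in the gas phase, at B3LYP-D3(BJ)/def2-TZVP//B3LYP-D3(BJ)/def2-SVP. The calculation gives a 23.0 kcal/mol barrier at B3LYP-D3(BJ)/def2-TZVP//B3LYP-D3(BJ)/def2-SVP in the gas phase, in free energy (low modes after Grimme, 1 atm), above the complex of the two partners.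

And where does the step end? The computed balance of the step is a 2.3 kcal/mol reaction energy at B3LYP-D3(BJ)/def2-TZVP//B3LYP-D3(BJ)/def2-SVP in the gas phase, in free energy (low modes after Grimme, 1 atm), between the minima at the two ends of the path. On the same geometries the more reliable ωB97M-V/def2-TZVP puts this step's reaction energy about 7 kcal/mol lower than B3LYP-D3(BJ)/def2-TZVP does, which would make it about -5 kcal/mol in free energy. In free energy the path therefore ends below its start, not above.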